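Take the step as drawn, `C[C@H:8]1[CH:7]=[C:5](C(F)F)[CH2:2][N:4]=[N:3]1>>C/[CH:8]=[CH:7]/[C:5](C(F)F)=[CH2:2].[N:4]#[N:3]`: a methyl group and one hydrogen sit on C8, which is bonded to N3, and a difluoromethyl group sits on C5, the ring carbon next to C2.

As drawn, from left to right, this step is a retro-Diels-Alder loss of dinitrogen from a 3,6-dihydropyridazine to a diene.

The reactant is a six-membered ring of four carbons and two neighbouring nitrogens, with one double bond between the nitrogens and one between two of the carbons. C8 is the stereocentre of the ring, and C2 is a methylene group between C5 and N4. C7 carries one hydrogen. Two products stand on the right: the open-chain diene `[CH2:2]=[C:5](/[CH:7]=[CH:8]/C)C(F)F` and dinitrogen `[N:4]#[N:3]`. C8-N3 breaks and C2-N4 breaks, which opens the ring at two places. N3 and N4 make up the dinitrogen molecule, and N4-N3 rises to a triple bond. Among the carbons, C8-C7 rises to a double bond and C5-C2 rises to a double bond, and C7-C5 drops to a single bond. The C8-C7 double bond is drawn trans, with the methyl group and C5 on opposite sides. The diene has no stereocentre at C8. C2 ends up as the methylene end of the diene.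

Both levels are run on one set of geometries, from B3LYP-D3(BJ)/def2-SVP; each reaction energy is taken between the separate, relaxed molecules of the two sides; the comparison is of electronic energies in the gas phase.

The reaction energy of this step is -31.0 kcal/mol at B3LYP-D3(BJ)/def2-SVP, -36.5 kcal/mol at B3LYP-D3(BJ)/def2-TZVP: the reaction energy shifts by -5.5 kcal/mol.

Among the 345 steps counted for this class, the median shift is -6.1 kcal/mol, with eight of ten between -6.6 kcal/mol and -5.5 kcal/mol; this step is among those counted and lies at the upper end of that span.

On a further step of the class, the reaction energy at B3LYP-D3(BJ)/def2-TZVP is estimated as the one at B3LYP-D3(BJ)/def2-SVP less 6.1 kcal/mol, give or take 0.6 kcal/mol, that span's farthest reach from its median; the margin tells how well the one level can stand in for the other in this class, not how accurate either is.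

On this step: -31.0 kcal/mol less 6.1 kcal/mol gives -37.1 kcal/mol; at B3LYP-D3(BJ)/def2-TZVP the calculation gives -36.5 kcal/mol, 0.6 kcal/mol away, inside the margin.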